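The forecaster saw the structures, the bonds that change, the level, the medium and what was asked, and it saw none of the numbers of the calculation. These notes start where it started, with the drawing. The reaction as drawn: `CCC[C:6](=[O:8])[CH:1]=[C:10]=[O:7].C[C:9]#[C:2]C>>CCC[c:6]1[o:8][c:9](C)[c:2](C)[c:10](=[O:7])[cH:1]1`. As drawn, from left to right, this step is a [4+2] cycloaddition of an alpha-oxoketene with an alkyne to a 4H-pyran-4-one. Partner A is `CCC[C:6](=[O:8])[CH:1]=[C:10]=[O:7]`, which bears C1, C6, O7, O8 and C10, and partner B is `C[C:9]#[C:2]C`, which bears C2 and C9.

Reading partner A along its chain: the propyl group stands on C6, C6 carries O8 as a carbonyl oxygen, C1 bears one hydrogen and links C6 to C10, and C10 carries O7 as the ketene oxygen. Partner B is a short chain: C2 and C9 are joined by a triple bond, and each bears one methyl group. Two bonds form, O8-C9 and C10-C2, and nothing is drawn as breaking. O8 is joined to C6 and C10 is joined to C1, so a ring closes through C1 and C6. The product as drawn has a six-membered ring. It keeps the propyl group on C6 and a methyl group on each of C2 and C9, and O7 stays on C10 as a carbonyl oxygen outside the ring.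

The forecaster reasoned that C10 would be strongly electrophilic because O7 and the conjugated carbonyl would pull electron density away from it. It reasoned that C10 should be the natural point of first contact with partner B. The forecaster concluded that C10-C2 should run ahead of O8-C9, and it expected the carbon-oxygen bond to be still long at the transition state. It guessed a length for each of the two forming bonds, and it pictured the carbon-carbon distance as the shorter of the two. The forecaster judged the barrier by weighing a reactive partner A against a sluggish partner B. It expected partner B to be reluctant because it would have to bend from linearity. The forecaster expected the new ring to gain delocalization, and it expected the step to be very exothermic. The forecaster concluded that the transition state should lie on the reactant side because the step would be very exothermic and the second bond would be hardly begun.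

Now the calculation, with the geometry to begin with. The optimised saddle point has a single imaginary frequency of 352i cm-1. Start with the carbon-oxygen contact, where the structure shows an O8-C9 distance of 2.37 Å at the transition state; the forecast of 2.48 Å for O8-C9 was 0.11 Å too long, which counts as a hit. For scale, the path closes with an O8-C9 distance of 1.37 Å at the product end of the path. Turning to the carbon-carbon contact, the saddle point has a C10-C2 distance of 1.91 Å at the transition state. The forecast of 2.12 Å for C10-C2 was 0.21 Å too long. The finished ring carries a C10-C2 distance of 1.48 Å at the product end of the path.

Next question: how far has each bond come? The charges are IAO charges and the bond orders are of Wiberg's kind, in the IAO basis, at B3LYP-D3(BJ)/def2-SVP. The forming pair shows a bond order of 0.12 for O8-C9 at the transition state and a bond order of 0.45 for C10-C2. Put as progress, O8-C9 has made 11% of its change in bond order, and C10-C2 has made 43% of its change in bond order. The two forming bonds have made 27% of their change in bond order on average. The blind forecast that the transition state would be early holds: the saddle point is early. As for the shape of the whole path, the path has a single stage. Back in the imaginary mode, of the stretching of the two forming bonds in the imaginary mode, O8-C9 makes up 15%.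

The remaining bonds of the old skeleton are worth writing down too. The saddle point has a bond order of 1.21 for C6-C1 at the transition state, a bond order of 1.63 for O8-C6 and a bond order of 1.42 for C1-C10. On the two multiple bonds of the partners, the same structure has a bond order of 2.32 for C9-C2 and a bond order of 1.83 for C10-O7. Charge moves between the partners as well: partner A has taken up 0.29 e of charge at the transition state. For the frontier orbitals of the free molecules, the gap from the HOMO of partner B to the LUMO of partner A at B3LYP-D3(BJ)/def2-SVP, 5.1 eV, is smaller than the gap from the HOMO of partner A to the LUMO of partner B at B3LYP-D3(BJ)/def2-SVP, 8.6 eV.

Energies come at the end of these notes. Barriers are counted from the complex of the two partners; unless something else is named they are given in electronic energy with zero-point energy, in the gas phase, at ωB97M-V/def2-TZVP//B3LYP-D3(BJ)/def2-SVP. Distortion of the two partners comes up at this point: the electronic distortion energy of partner A at B3LYP-D3(BJ)/def2-SVP in the gas phase, 24.4 kcal/mol, is larger than that of partner B, 12.9 kcal/mol. Over the whole step, the calculation arrives at a reaction energy in electronic energy with zero-point energy between the minima at the two ends of the path at ωB97M-V/def2-TZVP//B3LYP-D3(BJ)/def2-SVP in the gas phase that comes to -46.1 kcal/mol. For the climb itself, the barrier in electronic energy with zero-point energy above the complex of the two partners in the gas phase, always with the saddle point and the minima on both sides as optimised at B3LYP-D3(BJ)/def2-SVP, comes to 21.2 kcal/mol at B3LYP-D3(BJ)/def2-SVP, 19.9 kcal/mol at B3LYP-D3(BJ)/6-31G(d), 23.4 kcal/mol at B3LYP-D3(BJ)/def2-TZVP, 28.6 kcal/mol at M06-2X/def2-TZVP and 27.6 kcal/mol at ωB97M-V/def2-TZVP. The blind forecast of 26.0 kcal/mol for the barrier in electronic energy with zero-point energy above the complex of the two partners at ωB97M-V/def2-TZVP//B3LYP-D3(BJ)/def2-SVP in the gas phase was 1.6 kcal/mol too low, which counts as a hit.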